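In the reaction as drawn, `CO[C@@:6]1(c2ccncc2)[CH:8]=[CH:7][C:4]1=O>>CO/[C:6](c1ccncc1)=[CH:8]/[CH:7]=[C:4]=O`, C6 bears a methoxy group and a pyridyl group, and its ring neighbour C4 bears the carbonyl oxygen. As drawn, from left to right, this step is an electrocyclic ring opening of a cyclobutenone to a vinylketene.

The reactant is a cyclobutenone whose carbocycle has four members. In this ring, C6 is bonded to C4 and C8, C8 is double-bonded to C7, and C7 is bonded to C4; C7 and C8 each carry one hydrogen. The four different substituents on C6 make it a stereocentre, and the pyridine ring is attached through the carbon opposite its nitrogen. The product is an open-chain vinylketene, with the carbon chain C6, C8, C7, C4 ending in the ketene oxygen. The C4-C6 bond breaks, and no bond appears between atoms that were unbonded in the reactant. C7-C8 drops to a single bond. C8-C6 rises to a double bond, drawn with the methoxy oxygen and C7 on opposite sides. C4-C7 rises to a double bond, which gives C4 two double bonds, one to C7 and one to oxygen. C6 has three neighbours in the product and is no longer a stereocentre.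

Electronic energies in the gas phase are used throughout; reaction energies are differences between the minima at the two ends of the path; the geometries come from B3LYP-D3(BJ)/def2-SVP and stay the same at both levels. The reaction energy of this step is -9.6 kcal/mol at B3LYP-D3(BJ)/def2-SVP, -5.1 kcal/mol at ωB97M-V/def2-TZVP; that is a shift of +4.5 kcal/mol. Among the 127 steps counted for this class, the median shift is +3.3 kcal/mol, with eight of ten between +1.9 kcal/mol and +5.0 kcal/mol; this step is among those counted and lies inside that span. For a further step of this class, the estimate of the reaction energy at ωB97M-V/def2-TZVP is the value at B3LYP-D3(BJ)/def2-SVP plus 3.3 kcal/mol, give or take 1.7 kcal/mol, as far as that span reaches from the median; such a margin covers the move from one level to the other and says nothing of the error left at the second. This step by the rule: -9.6 kcal/mol plus 3.3 kcal/mol comes to -6.3 kcal/mol; at ωB97M-V/def2-TZVP the calculation gives -5.1 kcal/mol, 1.2 kcal/mol away, inside the margin.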